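`CO[C:9](=[CH2:4])[N-:5][N+:8]#[C:3]C1CCC1`

Fixed in both reactions: a methoxy group and a methylene end, C4, both on C9, then the chain from C9 through N5 and N8 to C3. Drawn for the cyclobutyl member, the reaction is `CO[C:9](=[CH2:4])[N-:5][N+:8]#[C:3]C1CCC1>>CO[C:9]1=[N:5][N:8]=[C:3](C2CCC2)[CH2:4]1`. The 4-fluorophenyl member starts from `[CH2:4]=[C:9]([N-:5][N+:8]#[C:3]c1ccc(F)cc1)OC` and ends at `CO[C:9]1=[N:5][N:8]=[C:3](c2ccc(F)cc2)[CH2:4]1`. Each product carries a five-membered ring. C3-C4 forms and closes that ring, N5-C9 rises to a double bond, C3-N8 drops from a triple to a double bond, and C9-C4 drops to a single bond.

The one change is the group on C3: cyclobutyl in one member, 4-fluorophenyl in the other. That group sits directly on an atom that gains a bond, as C3 is one end of the new C3-C4 bond. Open questions for these notes: what does the swap do to the barrier? What charge sits at each end of the new bond at the saddle point? Where does each step end?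

Unless something else is named, barriers are counted from the reactant at its lowest located minimum and given in electronic energy, in the gas phase, at ωB97M-V/def2-TZVP//B3LYP-D3(BJ)/def2-SVP. For this pair, going from the 4-fluorophenyl member to the cyclobutyl member raises the barrier in electronic energy above the reactant at its lowest located minimum at ωB97M-V/def2-TZVP//B3LYP-D3(BJ)/def2-SVP in the gas phase by 1.3 kcal/mol, from 11.5 kcal/mol to 12.8 kcal/mol.

Now the two saddle points, side by side. Charges are IAO charges and bond orders are Wiberg bond orders in the IAO basis, at B3LYP-D3(BJ)/def2-SVP. The transition state is early in both members. C3 carries the swapped group, making it the atom to check. At that atom, the charge on C3 at the transition state of the 4-fluorophenyl member, 0.04 e, is more negative than that at the transition state of the cyclobutyl member, 0.07 e. The other end of the new bond is C4, the methylene carbon, with the same neighbours in both members. For this atom, the charge on C4 at the transition state of the 4-fluorophenyl member, -0.43 e, and that at the transition state of the cyclobutyl member, -0.44 e, are about the same.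

Both paths end at the closed ring, with C9 double-bonded to N5 and single-bonded to C4. For those end points, the reaction energy in electronic energy between the reactant and the product, each at its lowest located minimum at ωB97M-V/def2-TZVP//B3LYP-D3(BJ)/def2-SVP in the gas phase for the cyclobutyl member, -53.8 kcal/mol, is higher than that for the 4-fluorophenyl member, -56.0 kcal/mol.

Finally, the same two barriers from the geometry calculation, to set beside the first pair: the barrier in electronic energy above the reactant at its lowest located minimum at B3LYP-D3(BJ)/def2-SVP in the gas phase for the 4-fluorophenyl member, 14.6 kcal/mol, and that for the cyclobutyl member, 15.5 kcal/mol, are about the same.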